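`COC(=O)[CH:5]=[N+:1]=[N-:8].NC(=O)[CH:4]=[CH2:3]`

Student: When methyl diazoacetate adds to acrylamide, how do I follow the two new bonds along the way, and where does the top of the hill lie?

Tutor: Begin with the ring of five reacting atoms: C5, N1, N8, C4 and C3. Three of them come from `COC(=O)[CH:5]=[N+:1]=[N-:8]`. There C5 bears the ester group and is joined to N1, which carries the formal positive charge, and N1 is joined to the terminal N8, which carries the formal negative charge. The other two come from `NC(=O)[CH:4]=[CH2:3]`. C4 bears the amide group and C3 is the methylene end of the alkene.

Now look at the product, `COC(=O)[C@@H:5]1[N:1]=[N:8][C@@H:4](C(N)=O)[CH2:3]1`. C5-C3 forms and N8-C4 forms, and these two new bonds close the ring. Inside the ring, C5-N1 drops to a single bond, and C3-C4 drops to a single bond as well. N1 and N8 are drawn with a double bond between them on both sides of the arrow, and the formal charges are gone in the product.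

That leaves open what the drawings do not tell. How high is the hill? Where along the path does its top lie? How far apart are C5 and C3, and N8 and C4, at that place? Does the path pass through any resting place between the two ends?

Two conventions are needed to read the numbers. On the energies, barriers are counted from the complex of the two partners; unless something else is named they are given in electronic energy, in the gas phase, at B3LYP-D3(BJ)/def2-SVP. On the bonds, by bond order is meant the Wiberg bond order in the IAO basis.

Start with the outline of the path. In the calculation, the path has a single stage. What remains is to walk it from the reactant end and stop where there is something to see.

The place to stop is the top. Keep your eye on the two gaps across which the partners meet, the one between the ester-bearing carbon and the methylene end, and the one between the terminal nitrogen and the amide-bearing carbon. The optimised saddle point is found here: at 38% of the stretch of the path in which the bonds change the electronic energy at B3LYP-D3(BJ)/def2-SVP in the gas phase is 17.4 kcal/mol above the complex of the two partners, with C5-C3 at 2.12 Å (bond order 0.41), N8-C4 at 2.32 Å (0.28). As to its character, judged by how far the bond changes have come, the transition state is early.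

For the height of the hill, the path has a 17.4 kcal/mol barrier in electronic energy above the complex of the two partners at B3LYP-D3(BJ)/def2-SVP in the gas phase. On the same geometries, a second energy evaluation yields a 19.1 kcal/mol barrier in electronic energy above the complex of the two partners at ωB97M-V/def2-TZVP//B3LYP-D3(BJ)/def2-SVP in the gas phase.

You may also ask where each new bond reaches the midpoint of its change. For the carbon-carbon bond, C5-C3 is half changed at 43% of the stretch of the path in which the bonds change. For the nitrogen-carbon bond, N8-C4 is half changed at 56% of that stretch.

Now go on past the top toward the product end and look at the same two gaps again, and at the energy relative to the start. Further on, at 74% of the stretch of the path in which the bonds change the electronic energy at B3LYP-D3(BJ)/def2-SVP in the gas phase is 0.9 kcal/mol below the complex of the two partners, with C5-C3 at 1.64 Å (bond order 0.89), N8-C4 at 1.98 Å (0.67).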